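Exam question: how does the species on the left of `Fc1ccccc1[C:4]#[N+:7][N-:6][C:9](C1CC1)=[O:8]>>Fc1ccccc1-[c:4]1[o:8][c:9](C2CC2)[n:6][n:7]1` close its ring, how far has each bond come at the transition state, and how high is the barrier?

C4 carries the fluorinated phenyl ring and is drawn with a triple bond to N7, which holds the formal positive charge. N6 holds the formal negative charge and links N7 to C9. C9 carries the cyclopropyl group and is drawn with a double bond to O8. The chain C4, N7, N6, C9, O8 thus has C4 at one end and O8 at the other, and these two atoms must join. As drawn, from left to right, this step is a ring closure of an N-acyl nitrile imine to a 1,3,4-oxadiazole. The one new bond is C4-O8, and the drawing shows no bond breaking. The drawn product has a five-membered ring. Within the chain, C9-O8 drops to a single bond, N6-C9 rises to a double bond and C4-N7 drops to a double bond.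

How far apart are C4 and O8 at the transition state? How far have the bonds of the chain moved by then? What happens to the charge on each joining atom on the way there?

The optimised saddle point has a C4-O8 distance of 2.29 Å at the transition state, and the closed ring has a C4-O8 distance of 1.37 Å at the product end of the path. The bond orders are of Wiberg's kind, in the IAO basis and the charges are IAO charges, at B3LYP-D3(BJ)/def2-SVP. The new bond shows a C4-O8 bond order of 0.22 at the transition state, and C4-O8 stands at 17% of its change in bond order. The bonds of the chain stand at an N6-C9 bond order of 1.19, a C4-N7 bond order of 2.19 and a C9-O8 bond order of 1.61. The calculation places a charge of 0.10 e on C4 at the reactant end of the path and a charge of 0.18 e on C4 at the transition state. The other joining atom shows a charge of -0.48 e on O8 at the reactant end of the path and a charge of -0.46 e on O8 at the transition state. This is an early transition state, and along the path the bonds change in one stage.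

How high is the climb, and where does the step end? For the energies, here the level is ωB97X-D/def2-TZVP//B3LYP-D3(BJ)/def2-SVP in the gas phase, energies are told in electronic energy and a barrier is measured from the reactant at its lowest located minimum, save where something else is named. The climb to the saddle point comes to a barrier of 7.8 kcal/mol at ωB97X-D/def2-TZVP//B3LYP-D3(BJ)/def2-SVP in the gas phase, in electronic energy, above the reactant at its lowest located minimum. What does a continuum medium do to that climb? Going from the gas phase to the SMD (solvation model based on density) continuum model of acetonitrile at B3LYP-D3(BJ)/def2-SVP, in electronic energy, raises the barrier, counted from the reactant at its lowest located minimum, by 1.8 kcal/mol. The closed ring is reached with a reaction energy of -35.1 kcal/mol at ωB97X-D/def2-TZVP//B3LYP-D3(BJ)/def2-SVP in the gas phase, in electronic energy, between the reactant and the product, each at its lowest located minimum.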